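Every atom of the nitrogen chain in `C/[N:8]=[N+:7](\C)[N-:5]C.C1CC1[C:9]#[CH:6]>>C[N:8]1[N:7](C)[N:5](C)[C:9](C2CC2)=[CH:6]1` carries a methyl group: N8, N7 and N5 bear one each. N7 stands in the middle of the chain with a formal positive charge, N5 at one end with a formal negative charge, and N8 at the other end, joined to N7 by a double bond. In the alkyne `[CH:6]#[C:9]C1CC1`, C9 bears a cyclopropyl group, a three-membered carbon ring, and C6 bears a hydrogen atom.

The step drawn here, read from left to right, is a 1,3-dipolar cycloaddition of an azimine to an alkyne.

Which atoms of the chain meet the alkyne? The two ends do. N8 is joined to C6, the carbon with the hydrogen atom, and the new bond N8-C6 forms. N5, the end with the negative charge, is joined to C9, the carbon with the cyclopropyl group, and the new bond N5-C9 forms. At the saddle point the reacting atoms form a ring of five atoms.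

What becomes of the bonds already drawn between the reacting atoms? N8-N7 drops to a single bond. C6-C9, a triple bond in the alkyne, is a double bond in the product. The cyclopropyl ring is drawn the same on both sides.

What is new in `C[N:8]1[CH:6]=[C:9](C2CC2)[N:5](C)[N:7]1C`? It is a neutral ring of N8, N7, N5, C9 and C6, with no formal charge on any atom. Each of the three nitrogens now has three single bonds, one of them to its methyl group.

Counted from the separated molecules: electronic energies, gas phase, geometries from B3LYP-D3(BJ)/def2-SVP throughout.

The barrier of this step: 15.0 kcal/mol at B3LYP-D3(BJ)/def2-SVP; 19.2 kcal/mol at B3LYP-D3(BJ)/def2-TZVP; the move, +4.2 kcal/mol.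

Its class, 255 steps computed alike, has a median of +5.2 kcal/mol for that change, with eight of ten from +3.7 kcal/mol to +6.3 kcal/mol: this step lies inside that span.

In eight of ten or more of these steps the class's median, added to the barrier at B3LYP-D3(BJ)/def2-SVP, gave the barrier at B3LYP-D3(BJ)/def2-TZVP to within 1.5 kcal/mol: on a next step of the class computed alike allow for that much.

For this step too the sum came within the allowance: 20.2 kcal/mol, 1.0 kcal/mol from its barrier at B3LYP-D3(BJ)/def2-TZVP.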